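`COC(=O)c1ccc([C@H:7]([CH:4]=[CH2:5])[O:1][C:2]#[N:9])cc1`

Look at the two ends of this step and start with the bonds: N9-C5 has to form, and O1-C7 has to break. What else changes in the drawing? C2-O1 rises to a double bond and C7-C4 rises to a double bond, while N9-C2 drops to a double bond and C4-C5 drops to a single bond. You begin with `[CH2:5]=[CH:4][C@H:7]([O:1][C:2]#[N:9])c1ccc(C(=O)OC)cc1`, where C7 carries the ring with the ester group, the vinyl group and O1, and O1 carries the cyano group. You end with `COC(=O)c1ccc(/[CH:7]=[CH:4]/[CH2:5][N:9]=[C:2]=[O:1])cc1`, where N9 is bonded to C5. At the saddle point the reacting atoms O1, C2, N9, C5, C4 and C7 form a ring of six atoms.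

Where was that saddle point found? The saddle point and the minima on both sides were optimised at B3LYP-D3(BJ)/def2-SVP in the gas phase, and every other level here is a single point on those geometries. So what do you want to know? How high is the barrier at each level, and what is the reaction energy at each?

Unless something else is named, an energy here is an electronic energy at B3LYP-D3(BJ)/def2-SVP in the gas phase, and a barrier is counted from the reactant at its lowest located minimum. The calculation opens with a barrier in electronic energy above the reactant at its lowest located minimum at B3LYP-D3(BJ)/def2-SVP in the gas phase that comes to 9.7 kcal/mol. And with the dispersion term left off? There you find a barrier in electronic energy above the reactant at its lowest located minimum at B3LYP/def2-SVP//B3LYP-D3(BJ)/def2-SVP in the gas phase that comes to 11.0 kcal/mol. Now a different basis set: this gives a barrier in electronic energy above the reactant at its lowest located minimum at B3LYP-D3(BJ)/6-31G(d)//B3LYP-D3(BJ)/def2-SVP in the gas phase that comes to 8.4 kcal/mol. Two further functionals remain. The first has a barrier in electronic energy above the reactant at its lowest located minimum at M06-2X/6-311+G(d,p)//B3LYP-D3(BJ)/def2-SVP in the gas phase that comes to 17.0 kcal/mol. Next comes a barrier in electronic energy above the reactant at its lowest located minimum at ωB97X-D/def2-SVP//B3LYP-D3(BJ)/def2-SVP in the gas phase that comes to 16.8 kcal/mol.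

Now the product side, in the same order. You start from a reaction energy in electronic energy between the separate, relaxed molecules of the two sides at B3LYP-D3(BJ)/def2-SVP in the gas phase that comes to -35.4 kcal/mol. Beside it stands a reaction energy in electronic energy between the separate, relaxed molecules of the two sides at B3LYP/def2-SVP//B3LYP-D3(BJ)/def2-SVP in the gas phase that comes to -36.1 kcal/mol. Then you have a reaction energy in electronic energy between the separate, relaxed molecules of the two sides at B3LYP-D3(BJ)/6-31G(d)//B3LYP-D3(BJ)/def2-SVP in the gas phase that comes to -32.4 kcal/mol. The next entry is a reaction energy in electronic energy between the separate, relaxed molecules of the two sides at M06-2X/6-311+G(d,p)//B3LYP-D3(BJ)/def2-SVP in the gas phase that comes to -28.4 kcal/mol. The series closes with a reaction energy in electronic energy between the separate, relaxed molecules of the two sides at ωB97X-D/def2-SVP//B3LYP-D3(BJ)/def2-SVP in the gas phase that comes to -35.2 kcal/mol.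

Back to the barrier: how far does each level stand from the level of the geometry? What does the dispersion term do? At B3LYP-D3(BJ)/def2-SVP, in electronic energy, the D3(BJ) dispersion term lowers the barrier, counted from the reactant at its lowest located minimum, by 1.4 kcal/mol. And the change of basis set? Set against B3LYP-D3(BJ)/def2-SVP, B3LYP-D3(BJ)/6-31G(d)//B3LYP-D3(BJ)/def2-SVP lowers the barrier, counted from the reactant at its lowest located minimum, by 1.2 kcal/mol, both in electronic energy in the gas phase. Take the next level in line. Set against B3LYP-D3(BJ)/def2-SVP, M06-2X/6-311+G(d,p)//B3LYP-D3(BJ)/def2-SVP raises the barrier, counted from the reactant at its lowest located minimum, by 7.3 kcal/mol, both in electronic energy in the gas phase. One level is left. Set against B3LYP-D3(BJ)/def2-SVP, ωB97X-D/def2-SVP//B3LYP-D3(BJ)/def2-SVP raises the barrier, counted from the reactant at its lowest located minimum, by 7.2 kcal/mol, both in electronic energy in the gas phase.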